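`CC(C)(C)O[C:5]1=[CH:8][CH2:7][CH2:6]1`

Which bonds between C5, C6, C7 and C8 have to be made and broken in `CC(C)(C)O[C:5]1=[CH:8][CH2:7][CH2:6]1>>CC(C)(C)O[C:5]([CH:8]=[CH2:7])=[CH2:6]`? The step drawn here, read from left to right, is an electrocyclic ring opening of a cyclobutene.

Start with the molecule on the left. What is it? A ring of four carbon atoms, with C5, C8, C7 and C6 in that order around it and C6 joined back to C5. Go round the ring and you meet the double bond C5-C8, then three single bonds: C8-C7, C7-C6 and C6-C5. C5 carries an oxygen atom and no hydrogen. C8 carries one hydrogen, and C7 and C6 are methylene carbons with two hydrogens each. The oxygen links C5 to a tert-butyl group, a central carbon bearing three methyl groups.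

Which bond goes? C7-C6 breaks, the single bond that stands across the ring from C5-C8. Does any new connection appear between atoms that were apart? No: each of the other bonds on our list joins atoms that are already neighbours on the left. C8-C5 drops to a single bond. C7-C8 rises to a double bond, and C5-C6 rises to a double bond, in the same step. What about the oxygen and the tert-butyl group? The carbon-oxygen bond at C5 stands as drawn on both sides.

What do you have on the right? An open chain of four carbons, a diene, with the new double bonds C5-C6 and C7-C8 at its two ends. C6 and C7 are now methylene ends, C8 bears one hydrogen, and C5 bears the oxygen with its tert-butyl group.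

Both barriers are electronic energies in the gas phase, counted from the reactant at its lowest located minimum, on geometries from B3LYP-D3(BJ)/def2-SVP. This step's barrier is 36.9 kcal/mol at B3LYP-D3(BJ)/def2-SVP and 34.8 kcal/mol at B3LYP-D3(BJ)/def2-TZVP: it moves by -2.1 kcal/mol. Its class, 208 steps computed alike, has a median of -2.1 kcal/mol for that change, with eight of ten from -2.4 kcal/mol to -1.6 kcal/mol: this step lies inside that span. What to allow for on a next step of this class computed alike: 0.5 kcal/mol around the barrier at B3LYP-D3(BJ)/def2-SVP with the class's median added, as in eight of ten or more of these steps. For this step too the sum came within the allowance: 34.8 kcal/mol, 0.0 kcal/mol from its barrier at B3LYP-D3(BJ)/def2-TZVP.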